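Start with the drawing: `CO[C:3](=[CH2:5])[CH-:8][N+:4]#[C:7]c1cccc(C#N)c1>>CO[C:3]1=[CH:8][N:4]=[C:7](c2cccc(C#N)c2)[CH2:5]1`. C3 carries a methoxy group and is double-bonded to the methylene end C5. C8 bears the formal negative charge and links C3 to N4, which bears the formal positive charge. C7 is triple-bonded to N4 and carries an aryl ring with a cyano group in the meta position.

What has to change? C7-C5 forms. C8-C3 rises to a double bond, C3-C5 drops to a single bond, and C7-N4 is drawn triple on the left and double on the right. The product is drawn with a five-membered ring of four carbons and one nitrogen.

As drawn, from left to right, this step is a 1,5-electrocyclisation of a C-vinyl nitrile ylide.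

A sceptic asks what "the barrier" of this step means before accepting any figure. How high is the saddle point, in which kind of energy, and counted from where? Does the figure stay put from one kind of energy to the next?

Terms first: what follows is electronic energy at ωB97M-V/def2-TZVP on geometries from B3LYP-D3(BJ)/def2-SVP in the gas phase, with each barrier counted from the reactant at its lowest located minimum, wherever nothing else is named. On that footing the climb comes to an 11.1 kcal/mol barrier at ωB97M-V/def2-TZVP//B3LYP-D3(BJ)/def2-SVP in the gas phase, in electronic energy, above the reactant at its lowest located minimum.

What does zero-point energy do to it? The saddle point then carries a 10.9 kcal/mol barrier at ωB97M-V/def2-TZVP//B3LYP-D3(BJ)/def2-SVP in the gas phase, in electronic energy with zero-point energy, above the reactant at its lowest located minimum. Going from electronic energy to electronic energy with zero-point energy at B3LYP-D3(BJ)/def2-SVP in the gas phase moves the barrier, counted from the reactant at its lowest located minimum, by 0.2 kcal/mol: the two values count as about the same.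

And enthalpy? This kind of energy places the saddle point at a 10.3 kcal/mol barrier at ωB97M-V/def2-TZVP//B3LYP-D3(BJ)/def2-SVP in the gas phase, in enthalpy, above the reactant at its lowest located minimum. Going from electronic energy to enthalpy at B3LYP-D3(BJ)/def2-SVP in the gas phase moves the barrier, counted from the reactant at its lowest located minimum, by 0.8 kcal/mol: the two values count as about the same.

The free energy of activation is the free-energy difference between the saddle point and the reactant, and it is the quantity that enters a rate. The harmonic treatment yields a 13.0 kcal/mol barrier at ωB97M-V/def2-TZVP//B3LYP-D3(BJ)/def2-SVP in the gas phase, in free energy (harmonic, 1 atm), above the reactant at its lowest located minimum. Going from electronic energy to free energy (harmonic, 1 atm) at B3LYP-D3(BJ)/def2-SVP in the gas phase raises the barrier, counted from the reactant at its lowest located minimum, by 1.9 kcal/mol.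

Does the treatment of low modes matter? After Grimme, the figure is a 12.0 kcal/mol barrier at ωB97M-V/def2-TZVP//B3LYP-D3(BJ)/def2-SVP in the gas phase, in free energy (low modes after Grimme, 1 atm), above the reactant at its lowest located minimum. Going from electronic energy to free energy (low modes after Grimme, 1 atm) at B3LYP-D3(BJ)/def2-SVP in the gas phase moves the barrier, counted from the reactant at its lowest located minimum, by 0.9 kcal/mol: the two values count as about the same.

What of the standard state? Moving to the other standard state, the harmonic treatment gives a 13.0 kcal/mol barrier at ωB97M-V/def2-TZVP//B3LYP-D3(BJ)/def2-SVP in the gas phase, in free energy (harmonic, 1 M), above the reactant at its lowest located minimum. With the low modes treated after Grimme, the same standard state brings a 12.0 kcal/mol barrier at ωB97M-V/def2-TZVP//B3LYP-D3(BJ)/def2-SVP in the gas phase, in free energy (low modes after Grimme, 1 M), above the reactant at its lowest located minimum.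

Where does the count begin? The drawn step has one reactant and one product. A starting point of its own is the minimum at the reactant end of the path. From there the calculation has an 11.1 kcal/mol barrier at ωB97M-V/def2-TZVP//B3LYP-D3(BJ)/def2-SVP in the gas phase, in electronic energy, above the minimum at the reactant end of the path.

Where does the step lead? The path has a reaction energy of -40.8 kcal/mol at B3LYP-D3(BJ)/def2-SVP in the gas phase, in electronic energy, between the minima at the two ends of the path. The step has a reaction energy of -46.4 kcal/mol at ωB97M-V/def2-TZVP//B3LYP-D3(BJ)/def2-SVP in the gas phase, in electronic energy, between the minima at the two ends of the path.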